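`[Cl:1][C:9][Cl:4].CC(C)(c1ccc(C(F)(F)F)cc1)[C:5]#[CH:7]`

Start with the bonds that have to be made and broken, and find C9-C7, C9-C5 and C7-C5 in the step as drawn: `[Cl:1][C:9][Cl:4].CC(C)(c1ccc(C(F)(F)F)cc1)[C:5]#[CH:7]>>CC(C)(c1ccc(C(F)(F)F)cc1)[C:5]1=[CH:7][C@@:9]1([Cl:1])[Cl:4]`. As drawn, from left to right, this step is an addition of a singlet carbene to an alkyne (a cyclopropene forms). What stands on the left, then? You have two molecules. The carbene `[Cl:1][C:9][Cl:4]` is a single carbon, C9, bearing the chlorine atoms Cl1 and Cl4 and nothing else. Its partner `[CH:7]#[C:5]C(C)(C)c1ccc(C(F)(F)F)cc1` is a terminal alkyne, with the triple bond running between C5 and C7. C7 bears one hydrogen. C5 bears a carbon that carries two methyl groups and a benzene ring, and that ring has a trifluoromethyl group in the para position. And what stands on the right? You have one molecule, `CC(C)([C:5]1=[CH:7][C:9]1([Cl:1])[Cl:4])c1ccc(C(F)(F)F)cc1`, and it holds a three-membered ring of C5, C7 and C9. Which bonds are new? C9-C7 is one new bond and C9-C5 is the other, and you can see that both start from the same carbon. Which bond is gone? Look at the link between the two alkyne carbons: C7-C5 is a triple bond on the left and a double bond on the right, and that double bond lies inside the ring. Does any atom leave? No, each atom of the two molecules on the left is present in the one molecule on the right. Now count the neighbours of C9 on the right: you find four, namely Cl1, Cl4, C5 and C7. The geometries come from B3LYP-D3(BJ)/def2-SVP and stay the same at both levels; the energies are electronic, in the gas phase; each reaction energy is taken between the separate, relaxed molecules of the two sides. This step's reaction energy reads -66.4 kcal/mol at B3LYP/def2-SVP and -73.9 kcal/mol at B3LYP-D3(BJ)/def2-SVP: a shift of -7.5 kcal/mol. In this class, with 239 steps counted, the median shift is -4.7 kcal/mol and eight of ten fall between -7.8 kcal/mol and -3.3 kcal/mol; this step is among those counted and lies inside that span. On a further step of the class, take 4.7 kcal/mol off the value at B3LYP/def2-SVP, and the result estimates its reaction energy at B3LYP-D3(BJ)/def2-SVP, allowing 3.1 kcal/mol (how far the span above reaches from its median); such a margin covers the move from one level to the other and says nothing of the error left at the second. On this step: -66.4 kcal/mol less 4.7 kcal/mol gives -71.1 kcal/mol, where B3LYP-D3(BJ)/def2-SVP gives -73.9 kcal/mol; the difference, 2.8 kcal/mol, is inside the margin. For steps of this kind the more reliable ωB97M-V/def2-TZVP puts the reaction energy about 6 kcal/mol higher than B3LYP-D3(BJ)/def2-SVP does, which would make it about -68 kcal/mol for this step.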